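In `C[C:6](C)([NH:8][CH:1]=[C:4]=[NH:3])[CH3:9]>>[H]/[N:3]=[C:4](\[CH:1]=[NH+:8]/[C-:6](C)C)[CH3:9]`, C9-C4 has to form and C6-C9 has to break. In this step, as in every member of its class, a carbon-carbon bond forms, a carbon-carbon bond breaks, a carbon-nitrogen single bond becomes a double bond and a carbon-carbon double bond becomes a single bond; the members are steps that start from one molecule, all from a public data set and recomputed here. Membership goes by the changing bonds and by which of them share an atom, not by what else the molecule bears; the largest member has 9 non-hydrogen atoms. The reactant is one neutral molecule, a tert-butyl group on a secondary amine nitrogen. N8 bears one hydrogen and joins C6, the quaternary carbon of that group, to C1. C6 carries three methyl groups, and the carbon of one of them is C9. C1 bears one hydrogen and is double-bonded to C4, and C4, which bears no hydrogen, is double-bonded in turn to N3, so C1, C4 and N3 make up a cumulated chain that ends in a nitrogen with one hydrogen. Along the path through C6, N8 and C1, the atoms C9 and C4 stand four bonds apart. C9 keeps its three hydrogens. C1-C4 drops to a single bond. New in the product are the methyl group on C4 and a double bond between C1 and N8. N8 now carries a formal positive charge, and C6, left with two methyl groups, a formal negative charge. Measured from the minimum at the reactant end of the path, the two barriers share one level, B3LYP-D3(BJ)/def2-SVP in the gas phase, which also gave geometries and harmonic frequencies; in this class one molecule passes through the saddle point. Vibrations keep half a quantum each even at absolute zero: the zero-point energy; its change on the way to the saddle point goes into the barrier. This step has an electronic barrier of 58.5 kcal/mol; with zero-point energy it stands at 56.6 kcal/mol: a correction of -1.9 kcal/mol. -2.8 kcal/mol is the median correction over 36 of the class's steps, and -3.6 kcal/mol to -1.4 kcal/mol holds four in five of them; the step told here lies inside that range. The rule to carry over: electronic barrier less 2.8 kcal/mol gives the barrier with zero-point energy, within 1.4 kcal/mol for at least four in five counted steps. Checked on this step itself: 55.7 kcal/mol from the rule, 56.6 kcal/mol from the calculation, a distance of 0.9 kcal/mol, inside the margin.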